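`CCC(=O)/[CH:2]=[CH:5]/[CH2:4][O:6][C:1](C)=[CH2:3]`

C3-C2 forms and O6-C4 breaks when `C=C(C)OC/C=C/C(=O)CC` turns into `C=C[C@@H](CC(C)=O)C(=O)CC`. With the reacting atoms labelled, the reaction reads `CCC(=O)/[CH:2]=[CH:5]/[CH2:4][O:6][C:1](C)=[CH2:3]>>CCC(=O)[C@H:2]([CH2:3][C:1](C)=[O:6])[CH:5]=[CH2:4]`. The reactant is an open-chain ether with O6 as its central atom. On one side O6 carries C1, a vinyl carbon that bears a methyl group and is joined by a double bond to the methylene end C3. On the other side O6 carries the methylene carbon C4, which is bonded to C5. C5 is joined by a double bond, drawn trans, to C2, and C2 bears a propanoyl group: a ketone carbonyl with an ethyl chain on its far side. C2 and C5 each hold one hydrogen. The chain of atoms from C3 to C2 runs through C1, O6, C4 and C5, and the two carbons that meet are its two ends. At the transition state these six atoms form a ring with the shape of a boat. In the same step, C1-O6 rises to a double bond and C3-C1 drops to a single bond, so O6 ends as a carbonyl oxygen on C1. C4-C5 rises to a double bond and C5-C2 drops to a single bond, so C4 ends as the methylene end of a vinyl group. The product is an open-chain diketone. C2 is now a stereocentre, drawn with one configuration, and carries its hydrogen, the unchanged propanoyl group, the vinyl group made of C5 and C4, and the methylene carbon C3. C3 leads on to C1, which holds O6 and the methyl group of the reactant as a methyl ketone. The two carbonyl carbons of the product are separated by C2 and C3.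

This reaction's class has a card, which rests on 42 reactions of our own computing; each is, as drawn, a Claisen-type [3,3]-sigmatropic rearrangement of an allyl vinyl or allyl aryl ether, sulfide or amine, and has a path that joins its two ends; all of them are computed here along the path that passes through a boat-shaped saddle point, start from a 2,6-disubstituted allyl vinyl ether, and vary in the (E) group on the end carbon of the allyl part, with a methyl group on the oxygen-bearing vinyl carbon. Energies are electronic energies at ωB97M-V/def2-TZVP//B3LYP-D3(BJ)/def2-SVP in the gas phase; a barrier counts from the minimum at the reactant end of the path. From 33.7 kcal/mol to 35.5 kcal/mol run the middle eight tenths of the card's barriers; the median of all is 34.9 kcal/mol. How far such an estimate carries, the members show: left out in turn and given the median of the others, they are missed by 0.5 kcal/mol on the mean; for 98% of them the estimate lies within two kcal/mol. Made without this reaction, the estimate is 35.0 kcal/mol. Its calculated barrier is 34.9 kcal/mol. Among the card's barriers this one lies inside the span that holds eight of ten. The estimate missed by 0.1 kcal/mol, too high; that is smaller than the card's mean error of 0.5 kcal/mol. At the saddle point, for C3-C2 eight of ten of the card's reactions have 2.38 Å to 2.45 Å, the card estimates 2.42 Å, and the calculation gives 2.45 Å; for O6-C4 eight of ten of the card's reactions have 1.93 Å to 2.02 Å, the card estimates 1.97 Å, and the calculation gives 1.96 Å. The saddle point is central, judged by how far the bond changes have come.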